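The structures as drawn, `C[O:3][C:7][CH2:4]C(F)(F)F>>C[O:3]/[CH:7]=[CH:4]/C(F)(F)F`, put a methoxy group on C7 and a trifluoromethyl group on C4. The step drawn here, read from left to right, is a 1,2-shift of hydrogen in a singlet carbene.

In the reactant C7 is the carbene carbon: it carries two substituents, O3 and C4, and no hydrogen. O3 links C7 to a methyl group, which takes part in none of the bond changes. C4 is a saturated carbon with four neighbours: C7, the carbon of the trifluoromethyl group, the migrating hydrogen H4, and a second hydrogen that bears no label. The three fluorine atoms sit on the carbon attached to C4, whereas the oxygen O3 is bonded directly to the carbene carbon. H4 is the atom that travels: the H4-C4 bond breaks and the H4-C7 bond forms, which carries the hydrogen between two carbons that are bonded to each other. C4-C7, a single bond in the reactant as drawn, rises to a double bond. O3-C7 is drawn as a single bond on both sides of the arrow. Neither structure contains a ring, and the step neither adds nor removes an atom. In the product C7 bears O3 and the former H4, C4 bears the trifluoromethyl group and its remaining hydrogen, and the methoxy and trifluoromethyl groups stand trans across the new double bond as drawn.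

Gas phase, electronic energies, barriers from the reactant at its lowest located minimum; the geometries come from B3LYP-D3(BJ)/def2-SVP. This step's barrier reads 24.9 kcal/mol at B3LYP-D3(BJ)/def2-SVP and 26.7 kcal/mol at ωB97M-V/def2-TZVP, a move by +1.8 kcal/mol. Of its class 117 steps are computed alike: for them that move has a median of +0.8 kcal/mol, and eight of ten lie between -0.7 kcal/mol and +2.2 kcal/mol: this step lies inside that span. The barrier at B3LYP-D3(BJ)/def2-SVP with the class's median added came within 1.5 kcal/mol of the barrier at ωB97M-V/def2-TZVP in eight of ten or more of these steps: allow for as much on a next step of the class. For this step the sum is 25.7 kcal/mol and the barrier at ωB97M-V/def2-TZVP 26.7 kcal/mol: 1.0 kcal/mol apart, within the allowance; without the median added the miss is 1.8 kcal/mol; this step is itself among the 117 steps counted.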